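The forecaster reasoned from `CC(C)[C:5](=[O:2])[CH:4]=[C:6]=[O:10].[CH2:1]=[O:9]>>CC(C)[C:5]1=[CH:4][C:6](=[O:10])[O:9][CH2:1][O:2]1` that the four-atom stretch from O2 through C5 and C4 to C6 would take up the two atoms C1 and O9. The step drawn here, read from left to right, is a [4+2] cycloaddition of an alpha-oxoketene with a carbonyl compound to a 1,3-dioxin-4-one. Partner A is `CC(C)[C:5](=[O:2])[CH:4]=[C:6]=[O:10]`, which bears O2, C4, C5, C6 and O10, and partner B is `[CH2:1]=[O:9]`, which bears C1 and O9.

What can be read off the drawing before anything is computed? Two bonds form, O2-C1 and C6-O9. The product carries a six-membered ring. The isopropyl group stands on C5. In partner A, C6 sits between C4 and O10, with a double bond drawn to each. In the product, C5-C4 rises to a double bond. O2-C5, C4-C6 and C1-O9 each drop to a single bond.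

That is all the drawing gives. What, then, was the forecast built on? The forecaster thought C6 strongly electrophilic, lying between two cumulated double bonds. The forecaster reasoned that O9 should offer a lone pair and make the natural partner for C6. The forecaster judged O2 a weaker nucleophile and C1 only a modest electrophile. From this the forecaster expected a short C6-O9 and a long O2-C1 at the transition state. The forecaster argued that O9 could attack C6 within the molecular plane, and that such a closure should be easy. The forecaster thought partner B an easy reaction partner as well. The forecaster guessed a figure for the barrier from these considerations. The forecaster pictured a central transition state.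

Each of these claims needs its own test, and the distances come first. How far apart are O2 and C1 at the saddle point? The calculation has O2-C1 measuring 2.18 Å at the transition state. The forecast of 2.30 Å for O2-C1 was 0.12 Å too long, which counts as a hit. The yardstick for that contact is O2-C1 measuring 1.42 Å at the product end of the path.

The second contact needs the same test. The optimised structure has C6-O9 measuring 2.19 Å at the transition state. The forecast of 1.85 Å for C6-O9 was 0.34 Å too short. Its yardstick is C6-O9 measuring 1.38 Å at the product end of the path. And how do the two contacts compare with each other? O2-C1 at the transition state, 2.18 Å, and C6-O9, 2.19 Å, are about the same.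

A distance alone leaves open how much bonding exists across it, and for that one needs a bond order. The bond orders are of Wiberg's kind, in the IAO basis and the charges are IAO charges, at B3LYP-D3(BJ)/def2-SVP. The two forming bonds stand at O2-C1 with a bond order of 0.17 at the transition state and C6-O9 with a bond order of 0.16. Among the bonds already present, the same structure has C5-C4 with a bond order of 1.16, C4-C6 with a bond order of 1.50 and C6-O10 with a bond order of 2.08. How much of the road to the product does that represent? O2-C1 has made 17% of its change in bond order at the transition state, and C6-O9 has made 16% of its change in bond order. On average the two forming bonds stand at 16% of their change in bond order. The blind forecast that the transition state would be central does not hold: the transition state is early. At the transition state, O2-C1 and C6-O9 are about equally far along.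

Is there any stopping point on the way from complex to ring? The path has a single stage. Has charge passed from one partner to the other at the saddle point? The answer lies in a net charge of 0.01 e on partner A at the transition state beside a net charge of -0.01 e on partner B at the transition state. Which frontier orbitals face each other across the narrower gap? The gap from the HOMO of partner A to the LUMO of partner B at B3LYP-D3(BJ)/def2-SVP, 5.6 eV, and the gap from the HOMO of partner B to the LUMO of partner A at B3LYP-D3(BJ)/def2-SVP, 5.8 eV, are about the same.

Only the energies remain to be asked for, and their terms have to be fixed first: the level is ωB97M-V/def2-TZVP//B3LYP-D3(BJ)/def2-SVP in the gas phase and the energies are given in free energy (harmonic, 1 atm), unless something else is named; a barrier is counted from the complex of the two partners. What does deforming the two molecules cost? The electronic distortion energy of partner A at B3LYP-D3(BJ)/def2-SVP in the gas phase, 10.3 kcal/mol, is larger than that of partner B, 1.2 kcal/mol. Against this stands an electronic interaction energy of -13.3 kcal/mol between the two distorted partners at the transition state at B3LYP-D3(BJ)/def2-SVP in the gas phase. What does the whole step come to? The closure of the ring gives a -21.2 kcal/mol reaction energy in free energy (harmonic, 1 atm) between the minima at the two ends of the path at ωB97M-V/def2-TZVP//B3LYP-D3(BJ)/def2-SVP in the gas phase. That leaves the height of the climb. The barrier in free energy (harmonic, 1 atm) above the complex of the two partners in the gas phase, always with the saddle point and the minima on both sides as optimised at B3LYP-D3(BJ)/def2-SVP, comes to 7.8 kcal/mol at B3LYP-D3(BJ)/def2-SVP, 8.0 kcal/mol at B3LYP-D3(BJ)/6-31G(d), 12.9 kcal/mol at M06-2X/6-311+G(d,p), 11.8 kcal/mol at ωB97X-D/def2-TZVP and 11.3 kcal/mol at ωB97M-V/def2-TZVP. The blind forecast of 16.0 kcal/mol for the barrier in free energy (harmonic, 1 atm) above the complex of the two partners at ωB97M-V/def2-TZVP//B3LYP-D3(BJ)/def2-SVP in the gas phase was 4.7 kcal/mol too high.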